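`[CH2:3]=[N+:7]=[N-:4].CCO[C:5](C)=[CH2:9]>>CCO[C:5]1(C)[CH2:3][N:7]=[N:4][CH2:9]1`

`[CH2:3]=[N+:7]=[N-:4].C[C:5]([N+](=O)[O-])=[CH2:9]>>C[C:5]1([N+](=O)[O-])[CH2:3][N:7]=[N:4][CH2:9]1`

Each of the two reactions drawn here, read from left to right, is a 1,3-dipolar cycloaddition of a diazo compound to an alkene.

Same in both: the diazo partner is diazomethane, with C3 as its carbon, N7 as the central nitrogen and N4 as the terminal one. In the alkene, C9 is a bare methylene end, double-bonded to C5, and C5 carries a methyl group. Two bonds form, C3-C5 and N4-C9, and no bond breaks outright. C3-N7 drops to a single bond, and so does C5-C9. One thing changes between the members: the second substituent on C5. The ethoxy member has an ethoxy group there, attached through its oxygen; the nitro member has a nitro group, attached through its nitrogen. Either way, the group sits directly on an atom that gains a bond. Each product is a five-membered ring running C5, C3, N7, N4, C9, with a double bond between the two nitrogens. C5 keeps the methyl group and the varied group as ring substituents.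

One set of geometries, from the gas phase, serves both media; electronic energy and the level B3LYP-D3(BJ)/def2-SVP apply to every barrier here; for either member a barrier is the height above the separated molecules; no lower barrier is named where the two lie within 1.0 kcal/mol.

In the gas phase, the ethoxy member has a barrier of 20.3 kcal/mol and the nitro member one of 9.6 kcal/mol; the nitro member's is the lower by 10.7 kcal/mol.

For the ethoxy member the barrier in a conductor-like polarizable continuum model of acetonitrile is 21.1 kcal/mol, for the nitro member it is 9.7 kcal/mol, a gap of 11.4 kcal/mol with the nitro member as the lower.

From the gas phase to the conductor-like model of acetonitrile the ethoxy member's barrier moves by +0.8 kcal/mol and the nitro member's by +0.1 kcal/mol; the gap, the nitro member's barrier less the ethoxy member's, goes from -10.7 kcal/mol to -11.4 kcal/mol: a move of 0.7 kcal/mol.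

With 122 pairs of 141 reactions of this class counted, the median size of a barrier's move is 0.8 kcal/mol, that of a gap's move 0.5 kcal/mol; 1.1 kcal/mol or less is the move of eight gaps in ten; 101 of the pairs have a gap that is called in the gas phase: in the conductor-like model of acetonitrile the order is kept in 96 of these, turned round in none and too close to call in 5; the count takes in this pair too.

Where a further pair of the class comes in, the gap in the conductor-like model of acetonitrile is usually found within 1.1 kcal/mol of the gap in the gas phase; against a gap's 0.5 kcal/mol, a barrier's own median move is 0.8 kcal/mol: more, but not twice as much; what is counted is what the change of medium does to a pair's gap, not the error of the continuum model.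

The gap of this pair moves by 0.7 kcal/mol, which lies within the 1.1 kcal/mol that covers eight cases of ten; the nitro member has the lower barrier in the gas phase and in the conductor-like model of acetonitrile alike: the order holds.

How often such an estimate holds was counted on some computed cases of the class; for further cases it may hold less often.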